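What would one think on seeing these structures and nothing else? The forecaster thought of a hydrogen handed across a cyclic arrangement of atoms, with methane expelled from the ring. What the drawing itself shows is this: the reactant `C[C:6]1=[N:4][C:3](C)([CH3:7])O[CH2:2]1` is a five-membered ring in which C3 bears two methyl groups, one of them C7, and C2 bears H2. The products are `[CH4:7]` and `C[c:6]1[n:4][c:3](C)o[cH:2]1`. Between the two pictures C2-H2 breaks, C3-C7 breaks, and C7-H2 forms.

How high should the barrier be? The forecaster reasoned that the hydrogen would have to come off a methylene carbon that it mistook for an unactivated one, though C2 is α to the imine and bears the ring oxygen. It reasoned that a methyl carbon should be poorly suited to take a bridging hydrogen, and that methyl should be a poor leaving fragment. The forecaster judged that a carbon-carbon single bond would have to be stretched a great deal. The forecaster thought that the ring oxygen beside C2 should ease the removal of the hydrogen somewhat. It expected a barrier above that of ordinary pericyclic shifts but under the cost of simply breaking a carbon-carbon bond.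

Where should the hydrogen sit? The forecaster expected it roughly between the two carbons, somewhat closer to the carbon it leaves. The forecaster argued that bond breaking and the change in the ring would both be partly developed, and it concluded that the transition state should be central.

What has to be known to test the geometry? The three distances at the saddle point. The calculation gives lengths of 1.61 Å for C7-H2 and 1.29 Å for C2-H2 and 2.31 Å for C3-C7 at the transition state. On the two bonds to the hydrogen: C7-H2 at the transition state, 1.61 Å, is longer than C2-H2, 1.29 Å.

Distances alone do not say how far a bond has changed, and a definition is needed for that: the charges are IAO charges and the bond orders are of Wiberg's kind, in the IAO basis, at B3LYP-D3(BJ)/def2-SVP on the data set's geometries. On the share of change in each bond: C7-H2 has made 35% of its change in bond order at the transition state, and C2-H2 has made 37% of its change in bond order. For the carbon-carbon bond, C3-C7 has made 60% of its change in bond order. On the average, the three forming and breaking bonds have made 44% of their change in bond order on average. The calculation also gives a synchronicity of 0.82 at the transition state. What of the departing methyl carbon and its former neighbour? The calculation finds C7 with a charge of -0.56 e at the transition state and C3 with a charge of 0.34 e.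

Now the energies, and with them the question of what is being counted: energies are given in electronic energy at B3LYP-D3/TZVP in the gas phase, unless something else is named, and a barrier is counted from the reactant as the data set optimised it on its own. The RGD1 data set gives the energies, at B3LYP-D3/TZVP; ours, on the set's geometries, are the bond orders and charges, at B3LYP-D3(BJ)/def2-SVP; the set assigned the saddle point to this reaction with a trained classifier, and it reports no path followed from it at a DFT level. The calculation gives a barrier in electronic energy at B3LYP-D3/TZVP in the gas phase (above the reactant as the data set optimised it on its own) that comes to 68.1 kcal/mol. What separates the two sides? The calculation gives a reaction energy in electronic energy at B3LYP-D3/TZVP in the gas phase (between the molecules of the two sides, each as the data set optimised it on its own) that comes to -0.4 kcal/mol. For the way back it gives a reverse barrier of 68.4 kcal/mol in electronic energy at B3LYP-D3/TZVP in the gas phase (above the separate products, each as the data set optimised it on its own).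

The verdicts remain, item by item. On the barrier: the blind forecast of 58.0 kcal/mol for the barrier in electronic energy at B3LYP-D3/TZVP in the gas phase (above the reactant as the data set optimised it on its own) lies 10.1 kcal/mol under the calculated value. On the forming bond: the blind forecast of 1.45 Å for C7-H2 at the transition state is 0.16 Å shorter than the calculated value. On the breaking bond to hydrogen: the forecast of 1.38 Å for C2-H2 is 0.09 Å longer than the calculated value and counts as a hit. On the character of the saddle point: the blind forecast that the transition state would be central holds: the saddle point is central.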